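Here is today's reaction, so look at it with me: `CCC(F)(F)[C@@H](C)[OH:6].CN(C)c1cc[n+:9]([C:7](C)=O)cc1.CC(C)C(=O)[O-:1]>>CCC(F)(F)[C@@H](C)[O:6][C:7](C)=O.CC(C)C(=O)[OH:1].CN(C)c1cc[n:9]cc1`. The change drawn is an acyl transfer from an acyl pyridinium ion to an alcohol, with a carboxylate taking the proton.

What did the forecaster think on seeing these structures? The forecaster reasoned that one concerted act would do everything, with the isobutyrate pulling H6 off O6 while O6 adds to C7 and the neutral aminopyridine departs from C7. The forecaster had the structures, the bonds that change, the method and the questions, and no number. In the gas phase the forecaster expected a tightly bound ion pair on the reactant side. That pairing should heavily stabilise the reactants and should offset some of the driving force from neutralising the charges.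

What about the acetyl group? The forecaster judged the acetyl dimethylaminopyridinium a strongly activated acyl donor. It reasoned that the dimethylamino group would temper this by strengthening C7-N9 somewhat. And the alcohol? The two fluorines should make O6 a weaker nucleophile but its proton more acidic, so that proton should move readily to the carboxylate. The forecaster concluded that the step would need the ion pair reorganised and C7 pyramidalised but no charge separation, and it guessed its barrier from that.

Now you come to the transition state. The forecaster pictured C7 nearly tetrahedral with O6 approaching. The aminopyridine should leave well, so C7-N9 should be stretched clearly beyond its length in the reactant. The forecaster argued that a bare carboxylate in the gas phase would pull hard and that O6 would need alkoxide character to bond to C7. H6 should therefore sit past the midpoint of its transfer, and O6-H6 should be clearly stretched short of a complete transfer.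

Now turn to the calculation. The source of both geometries and energies is a neural network potential, OrbMol v2. The potential approximates ωB97M-V/def2-TZVPD. Each electronic energy holds a correction from a small network trained on like steps at the potential's target DFT level. Gas-phase electronic energy is meant, counted from the minimum on the reactant side; at the reactant end the molecules lie together as a single complex.

How do the two sides compare in energy? This step shows a -18.7 kcal/mol reaction energy, between the path's two minima, where the products lie together as one complex. What is the barrier? The calculation shows a barrier that comes to 4.0 kcal/mol. The blind forecast of 12.5 kcal/mol for the barrier ended up 8.5 kcal/mol too high. Just one starting conformer and arrangement of the partners was followed.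

Next you want the bonds. For reading how far each has changed, note that the Wiberg bond orders are those of GFN2-xTB.

O6-C7 is a new bond. The optimised structures have O6-C7 measuring 2.04 Å at the saddle and an O6-C7 bond order of 0.26. Beside these stands O6-C7 at 1.37 Å at the path's product end.

H6-O1 is a new bond too. Here you read H6-O1 at 1.23 Å in the transition structure and an H6-O1 bond order of 0.40. Beside them stands H6-O1 at 0.98 Å in the path's last minimum.

C7-N9 breaks between the two sides. What does the saddle point show for it? You get a C7-N9 bond order of 0.83 in the transition state. The two lengths to compare are C7-N9 at 1.47 Å at the path's reactant end and C7-N9 at 1.53 Å at the saddle. The forecast of 1.75 Å for C7-N9 turned out 0.22 Å too long.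

O6-H6 breaks as well. And the proton? The computed structure gives an O6-H6 bond order of 0.43. In this bond you find O6-H6 measuring 0.99 Å at the start of the path and O6-H6 at 1.18 Å in the transition structure. The guess of 1.25 Å for O6-H6 ended up 0.07 Å too long. Electronic energies hold no zero-point energy, and a hydrogen moves in this step. The path ends with the pyridine off the carbon, and a shallow adduct in between cannot be ruled out at the reference level.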